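`[H]/N=[C:9](\C)[C:1](N)(NC)[C-:6]=[NH2+:2]`

The forecaster thought at once of a shift of carbon onto a carbene-like centre. To the forecaster, C6 with its formal negative charge next to the positively charged N2 was an aminocarbene written in charged form. Let us put the structures on the board ourselves before we go on with that reasoning. The reactant is `[H]/N=[C:9](\C)[C:1](N)(NC)[C-:6]=[NH2+:2]` and the product is `[H]/N=[C:9](C)/[C:6]([NH2:2])=[C:1](/N)NC`.

What do the drawings alone tell us? In the reactant C1 is a saturated carbon with four partners: an amino group, a methylamino group, C9 and C6. C9 is the carbon of the imine unit and bears a methyl group. In the product C9 is bonded to C6. So C6-C9 forms and C1-C9 breaks. As drawn, C1-C6 rises to a double bond and C6-N2 drops to a single bond. The three carbons C1, C6 and C9 make up a three-membered ring at the saddle point.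

Now the rest of the forecast. The forecaster reasoned that a migration to such a carbon should be easy, because the accepting orbital on C6 would lie low. It reasoned further that the two nitrogen groups on C1 would weaken the departing bond and would steady the positive character developing at C1. The forecaster argued that the pi system of the migrating C9 could interact with both neighbours, which should bring the bridged arrangement down further. The forecaster judged the product to be much more stable than the reactant, so the step was expected to release a great deal of energy. The forecaster inferred from this that the transition state should look like the reactant. The bond from C1 to C9 was expected to be only somewhat stretched, and the distance from C6 to C9 was expected to be long still. The barrier was expected to be an easy one.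

We turn to the geometry at the saddle point, where the calculation gives C6-C9 at 1.80 Å and C1-C9 at 1.81 Å at the transition state. Before we talk of bond orders we fix what we mean by them: the charges are IAO charges and the bond orders are of Wiberg's kind, in the IAO basis, at B3LYP-D3(BJ)/def2-SVP on the data set's geometries. For the two bonds to C9 the calculation gives a bond order of 0.54 for C6-C9 at the transition state and a bond order of 0.53 for C1-C9. On how far each has come: C6-C9 has made 50% of its change in bond order, and C1-C9 has made 44% of its change in bond order. The two other bonds of the list show a bond order of 1.16 for C1-C6 and a bond order of 1.36 for C6-N2. The charges on the three ring carbons come out as -0.16 e on C6, 0.18 e on C9 and 0.23 e on C1.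

How high is the saddle point? A word on conventions: the level is B3LYP-D3/TZVP in the gas phase and the energies are given in electronic energy, unless something else is named; a barrier is counted from the reactant as the data set optimised it on its own. The energies are the RGD1 data set's own, at B3LYP-D3/TZVP; the set assigned the saddle point to this reaction with a trained classifier and reports no path followed from it at a DFT level; bond orders and charges are ours, at B3LYP-D3(BJ)/def2-SVP on the data set's geometries. For the climb the calculation gives a barrier in electronic energy at B3LYP-D3/TZVP in the gas phase (above the reactant as the data set optimised it on its own) that comes to 22.5 kcal/mol. For the whole step it gives a -40.1 kcal/mol reaction energy in electronic energy at B3LYP-D3/TZVP in the gas phase (between the molecules of the two sides, each as the data set optimised it on its own). The way back then has a reverse barrier in electronic energy at B3LYP-D3/TZVP in the gas phase (above the product as the data set optimised it on its own) that comes to 62.6 kcal/mol.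

We go through the items one at a time. On the barrier: the blind forecast of 18.0 kcal/mol for the barrier in electronic energy at B3LYP-D3/TZVP in the gas phase (above the reactant as the data set optimised it on its own) came out 4.5 kcal/mol too low. On the forming bond: the blind forecast of 2.05 Å for C6-C9 at the transition state came out 0.25 Å too long. On the breaking bond: the forecast of 1.78 Å for C1-C9 came out 0.03 Å too short, which counts as a hit. On the position of the saddle point: the blind forecast that the transition state would be early does not hold: the transition state is central.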